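The bonds to look at in `C([CH2:7][Br:5])CC[N:8](C[C@H](CNc1[nH]c2c(c(c1)=O)cccc2)N(C)C)Cc1cc(Cl)c(Cl)cc1>>c1cc(Cl)c(cc1C[N+:8]1(CCC[CH2:7]1)C[C@H](CNc1cc(=O)c2ccccc2[nH]1)N(C)C)Cl.[Br-:5]` are N8-C7, which forms, and C7-Br5, which breaks. The change drawn is a displacement of bromide by an amine of the same chain, which closes a ring. C7 is the methylene carbon at the tip of a four-carbon chain, and it bears Br5. N8 carries that chain, a dichlorobenzyl group and a methylene linking it to the carbon with the dimethylamino group. So N8 has three carbons on it in the reactant and four in the product, where it bears a formal positive charge. Br5 appears in the products as a separate bromide anion. The new ring in the product has five members. The drawing shows no change at the dimethylamino group or the dichlorobenzyl group.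

What does the reacting centre look like at the saddle point, and how long is each of the two bonds there? As a baseline, the optimised structure shows C7-Br5 of length 1.95 Å at the path's reactant end. For the forming bond, the reference is N8-C7 at 1.54 Å at the end of the path. The saddle point shows lengths of 1.99 Å for N8-C7 and 2.54 Å for C7-Br5 in the transition state.

Here bond orders are of Wiberg's kind, by GFN2-xTB. How much bond is there in each at the transition state? The computation yields a bond order of 0.36 for N8-C7 in the transition state and a bond order of 0.51 for C7-Br5.

That leaves the energy: how high is the step, and how do its two sides compare? The origin of both geometries and energies is a neural network potential named OrbMol v2. Throughout, barriers start from the minimum at the start of the path, in gas-phase electronic energy, where nothing else is named. The calculation puts the step at a barrier of 26.9 kcal/mol. The balance of the step is a reaction energy of -0.2 kcal/mol between the minima at either end, the products lying together as an ion pair. The path started from one starting conformer. The potential was trained to match ωB97M-V/def2-TZVPD.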